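Here is the reaction as drawn, and you can read the groups at its reacting atoms straight off it: `C[CH2:6][CH2:8][OH:7].CC(C)[CH:1]=[O:9]>>[O:7]=[CH2:8].CC(C)[CH:1]([OH:9])[CH2:6]C`. What changes in this step is this: a carbon-carbon bond forms, a hydrogen-oxygen bond forms, a carbon-carbon bond breaks, a hydrogen-oxygen bond breaks, a carbon-oxygen single bond becomes a double bond and a carbon-oxygen double bond becomes a single bond; the class of this step holds steps that start from two molecules, taken from a public data set and computed anew, that share one pattern of such changes with it. In the steps of one class the same bonds change and the same ones share an atom; the members have at most 10 non-hydrogen atoms.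

What sits at the reacting atoms? On one side you have a straight-chain primary alcohol: C8 carries two hydrogens and the hydroxyl oxygen O7 with its hydrogen H7, and the neighbouring carbon C6 carries two hydrogens and the terminal methyl group. The partner is an aldehyde: the carbonyl carbon C1 bears one hydrogen and an isopropyl group, and O9 is its carbonyl oxygen. Which bonds are at stake? In the alcohol, C8-C6 breaks and O7-H7 breaks. Between the two molecules, C1-C6 forms and O9-H7 forms. C8-O7 rises to a double bond, and C1-O9 drops to a single bond. And what do the reacting atoms make at the saddle point? You find a ring of six atoms there: C1, C6, C8, O7, H7 and O9. What comes out? You get formaldehyde, made of C8 and O7 with its two hydrogens, and a secondary alcohol whose C1 now bears the new hydroxyl group and an ethyl group, attached through C6.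

Geometries from B3LYP-D3(BJ)/def2-SVP; on them electronic energies in the gas phase, barriers from the separated molecules. At B3LYP-D3(BJ)/def2-SVP this step's barrier is 61.6 kcal/mol, at ωB97M-V/def2-TZVP 70.0 kcal/mol: a move by +8.4 kcal/mol. In its class, 119 steps computed alike, the same change comes to +9.9 kcal/mol in the median and to between +7.4 kcal/mol and +12.7 kcal/mol in eight of ten: this step lies inside that span. For a next step computed alike expect the barrier at ωB97M-V/def2-TZVP within 2.8 kcal/mol of its barrier at B3LYP-D3(BJ)/def2-SVP plus the class's median: the sum lay that near in eight of ten or more of the steps counted. If nothing is added, this step's barrier at B3LYP-D3(BJ)/def2-SVP is 8.4 kcal/mol off the one at ωB97M-V/def2-TZVP; the class's median added gives a sum of 71.5 kcal/mol, 1.5 kcal/mol away: within the allowance. This step belongs to the 119 steps counted.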